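In `Br[C:1]#[N+:2][O-:3]` a bromine atom sits on C1, which is joined to N2, and N2 carries the oxide oxygen O3. In `CC(C)OC(=O)[CH:8]=[CH2:6]` the isopropyl ester group stands on C8, while C6 is an unsubstituted methylene end. The product `CC(C)OC(=O)[C@H:8]1[C:1](Br)=[N:2][O:3][CH2:6]1` shows what must happen. C1-C8 forms and O3-C6 forms, and the ring of the product has five members. C1-N2 drops to a double bond, and C8-C6 drops to a single bond.

The forecaster reasoned that the two new bonds would close in one act. It reasoned that the ester group should make the alkene reactive toward the oxide, and that the bromine should leave the oxide reactive as well. The forecaster thought that the s-cis arrangement would keep the ester conjugated with the alkene on the way up, so that the climb should cost few kilocalories. For the reaction energy the forecaster argued that two pi bonds would be traded for two sigma bonds, so that a great release of energy should follow.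

A convention comes before any energy: the level is ωB97M-V/def2-TZVP//B3LYP-D3(BJ)/def2-SVP in the gas phase and the energies are given in electronic energy, unless something else is named; a barrier is counted from the separated molecules. For this saddle point the calculation finds a barrier in electronic energy above the separated molecules at ωB97M-V/def2-TZVP//B3LYP-D3(BJ)/def2-SVP in the gas phase that comes to 8.3 kcal/mol. On the height of the climb, the blind forecast of 12.0 kcal/mol for the barrier in electronic energy above the separated molecules at ωB97M-V/def2-TZVP//B3LYP-D3(BJ)/def2-SVP in the gas phase was 3.7 kcal/mol too high. The product side lies at a reaction energy in electronic energy between the separate, relaxed molecules of the two sides at ωB97M-V/def2-TZVP//B3LYP-D3(BJ)/def2-SVP in the gas phase that comes to -54.7 kcal/mol. The blind forecast of -43.0 kcal/mol for the reaction energy in electronic energy between the separate, relaxed molecules of the two sides at ωB97M-V/def2-TZVP//B3LYP-D3(BJ)/def2-SVP in the gas phase was 11.7 kcal/mol too high.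

The same saddle point carries other numbers once the kind of energy is changed. With the vibrations in their ground state, going from electronic energy to electronic energy with zero-point energy at B3LYP-D3(BJ)/def2-SVP in the gas phase moves the barrier, counted from the separated molecules, by 0.8 kcal/mol, which counts as about the same. One kind further, going from electronic energy to enthalpy at B3LYP-D3(BJ)/def2-SVP in the gas phase moves the barrier, counted from the separated molecules, by 0.1 kcal/mol, which counts as about the same. The free energy is another matter, and here the computed value is a barrier in free energy (harmonic, 1 atm) above the separated molecules at ωB97M-V/def2-TZVP//B3LYP-D3(BJ)/def2-SVP in the gas phase that comes to 21.3 kcal/mol. With the low modes treated after Grimme the result is a barrier in free energy (low modes after Grimme, 1 atm) above the separated molecules at ωB97M-V/def2-TZVP//B3LYP-D3(BJ)/def2-SVP in the gas phase that comes to 21.6 kcal/mol. The standard state of a free energy in a liquid phase is a fixed concentration of one mole per litre for every species, in place of a fixed pressure. In that standard state the optimised structures yield a barrier in free energy (harmonic, 1 M) above the separated molecules at ωB97M-V/def2-TZVP//B3LYP-D3(BJ)/def2-SVP in the gas phase that comes to 19.4 kcal/mol.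

The remaining choice is the starting point of the count. The two partners can form a complex on their way to the saddle point, and from there the climb is a barrier in electronic energy above the complex of the two partners at ωB97M-V/def2-TZVP//B3LYP-D3(BJ)/def2-SVP in the gas phase that comes to 12.0 kcal/mol. In free energy this zero leads to a barrier in free energy (harmonic, 1 atm) above the complex of the two partners at ωB97M-V/def2-TZVP//B3LYP-D3(BJ)/def2-SVP in the gas phase that comes to 15.8 kcal/mol. At the level of the geometries, counted from the complex of the two partners the barrier in electronic energy at B3LYP-D3(BJ)/def2-SVP in the gas phase is 5.6 kcal/mol higher than counted from the separated molecules. The depth of the complex is no sharp number here: in a double-zeta basis close partners borrow each other's basis functions, and that lowers both the complex and the transition state by a few kcal/mol against the separated molecules.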